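`[CH:3]#[N+:1][NH-:7].CC[C:4](C1CC1)=[O:6]`

Start with the ring in which the bonds change, five atoms in all: C3, N1 and N7 from one molecule, C4 and O6 from the other. Here is the step as drawn: `[CH:3]#[N+:1][NH-:7].CC[C:4](C1CC1)=[O:6]>>CC[C@:4]1(C2CC2)[NH:7][N:1]=[CH:3][O:6]1`.

The step drawn here, read from left to right, is a 1,3-dipolar cycloaddition of a nitrile imine to a carbonyl group.

Partner A is `[CH:3]#[N+:1][NH-:7]`, which bears N1, C3 and N7, and partner B is `CC[C:4](=[O:6])C1CC1`, which bears C4 and O6.

Now read the drawing, as you would on the board. In partner A, N1 stands in the middle, with a formal plus charge; C3 on one side carries a hydrogen, and N7 on the other carries a hydrogen and a formal minus charge. In partner B, C4 bears an ethyl group and a cyclopropyl group, and it is double-bonded to O6. Which bonds have to change? Two bonds form, C3-O6 and N7-C4, so the ring closes. O6-C4 drops to a single bond. C3-N1 is drawn triple on the left and double on the right, and N1-N7 is drawn single on both sides.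

So what are your open questions? How long are the new bonds at the saddle point, and how far has each come? Which partner gives electrons? What does it cost to bend each molecule into shape? And how high is the climb?

Take the geometry to begin with. The optimised structure has 2.04 Å for C3-O6 and 2.18 Å for N7-C4 at the transition state. How far along is that? Bond orders are Wiberg bond orders in the IAO basis and charges are IAO charges, at B3LYP-D3(BJ)/def2-SVP. The saddle point carries a bond order of 0.28 for C3-O6 at the transition state and a bond order of 0.29 for N7-C4. N7-C4 and C3-O6 are about equally far along at the transition state. And the bonds already present? There you find a bond order of 2.15 for C3-N1 at the transition state, a bond order of 1.53 for O6-C4 and a bond order of 1.40 for N1-N7.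

Where between the two ends does this point lie? The saddle point is early, and the two forming bonds have made 28% of their change in bond order on average at the transition state. How does the change run along the path? Along the path the bonds change in one stage.

Which way do the electrons go? Partner A has given up 0.09 e of charge at the transition state, and partner B has taken up 0.09 e of charge at the transition state. Do the frontier orbitals pick out a direction? The gap from the HOMO of partner A to the LUMO of partner B at B3LYP-D3(BJ)/def2-SVP, 6.0 eV, and the gap from the HOMO of partner B to the LUMO of partner A at B3LYP-D3(BJ)/def2-SVP, 6.0 eV, are about the same.

Now for the energies: barriers are counted from the separated molecules; unless something else is named they are given in electronic energy, in the gas phase, at ωB97M-V/def2-TZVP//B3LYP-D3(BJ)/def2-SVP. What does the bending cost? The electronic distortion energy of partner B at B3LYP-D3(BJ)/def2-SVP in the gas phase, 7.9 kcal/mol, is smaller than that of partner A, 17.9 kcal/mol. On the other side of the ledger, the calculation has an electronic interaction energy of -16.9 kcal/mol between the two distorted partners at the transition state at B3LYP-D3(BJ)/def2-SVP in the gas phase.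

How high is the climb, then? The computed answer is a barrier of 10.7 kcal/mol in electronic energy above the separated molecules at ωB97M-V/def2-TZVP//B3LYP-D3(BJ)/def2-SVP in the gas phase. And where does the step end? In the calculation it closes with a reaction energy of -52.2 kcal/mol in electronic energy between the separate, relaxed molecules of the two sides at ωB97M-V/def2-TZVP//B3LYP-D3(BJ)/def2-SVP in the gas phase.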